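Look at what the forecaster had in front of it: the structures and the bonds that change, with no number from the calculation. You get the same view now, so read along: `C[N-:3][N+:7]#[C:6]C(F)(F)F.c1ccc(C[C:4]#[CH:2])nc1>>C[n:3]1[n:7][c:6](C(F)(F)F)[cH:2][c:4]1Cc1ccccn1`. As drawn, from left to right, this step is a 1,3-dipolar cycloaddition of a nitrile imine to an alkyne. Partner A is `C[N-:3][N+:7]#[C:6]C(F)(F)F`, which bears N3, C6 and N7, and partner B is `[CH:2]#[C:4]Cc1ccccn1`, which bears C2 and C4.

What can you read off the drawing? In partner A, N3 carries the methyl group and a formal negative charge, N7 carries a formal positive charge, and C6 carries the trifluoromethyl group. In partner B, C2 is the terminal alkyne carbon and C4 is the internal one, joined through a methylene link to a pyridine ring. Two bonds form, C6-C2 and N3-C4, and a ring of five atoms closes.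

So what did the forecaster make of this? It reasoned that the trifluoromethyl group would pull electron density from C6. It thought this would make that end electrophilic and give it a large orbital coefficient. On partner B, the forecaster judged C2 to be the more nucleophilic end with the larger coefficient. C6-C2 should therefore be the shorter contact at the transition state. The forecaster expected N3-C4 to be the longer one, since it would join a methylated nitrogen to a carbon already carrying a substituent.

And the height of the climb? The forecaster thought the trifluoromethyl group would lower the acceptor orbital of partner A. It judged the electronic demand favourable on that account. The forecaster judged partner B to be unactivated but terminal at C2. It expected the closing of the ring to be strongly exothermic. That release should pull the transition state toward the reactant side. The forecaster pictured long forming bonds and fragments only modestly distorted. From all this it concluded that the transition state would be early, and it settled on a figure for the barrier.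

Now to the calculation: the level is ωB97M-V/def2-TZVP//B3LYP-D3(BJ)/def2-SVP in the gas phase and the energies are given in enthalpy, unless something else is named; a barrier is counted from the separated molecules. Where does the reaction end up? The computed result is a -114.7 kcal/mol reaction energy in enthalpy between the separate, relaxed molecules of the two sides at ωB97M-V/def2-TZVP//B3LYP-D3(BJ)/def2-SVP in the gas phase. And how high is the climb on the way there? The calculation gives a barrier of 7.0 kcal/mol in enthalpy above the separated molecules at ωB97M-V/def2-TZVP//B3LYP-D3(BJ)/def2-SVP in the gas phase. The blind forecast of 12.0 kcal/mol for the barrier in enthalpy above the separated molecules at ωB97M-V/def2-TZVP//B3LYP-D3(BJ)/def2-SVP in the gas phase lies 5.0 kcal/mol over the calculated value.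

Next, turn to the saddle point itself. The optimised structure has a single imaginary frequency of 327i cm-1. Within that mode, C6-C2 makes up 73% of the stretching of the two forming bonds in the imaginary mode, and N3-C4 makes up 27% of the stretching of the two forming bonds in the imaginary mode.

How far apart are the two carbons of the new contact? In the optimised structure you find C6-C2 at 2.29 Å at the transition state. The forecast of 2.22 Å for C6-C2 is 0.07 Å shorter than the calculated value and counts as a hit. On the nitrogen side, the calculation places N3-C4 at 2.54 Å. The forecast of 2.45 Å for N3-C4 is 0.09 Å shorter than the calculated value and counts as a hit. You can set both against the product, with C6-C2 at 1.41 Å at the product end of the path and N3-C4 at 1.37 Å.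

Lengths are one ruler, and bond orders give you another. Charges are IAO charges and bond orders are Wiberg bond orders in the IAO basis, at B3LYP-D3(BJ)/def2-SVP. Among the new bonds, the bond order of C6-C2 at the transition state, 0.22, is larger than that of N3-C4, 0.15. The bonds of the old skeleton carry an N7-N3 bond order of 1.57 at the transition state, a C6-N7 bond order of 1.97 and a C2-C4 bond order of 2.65. Has charge moved between the partners? You can read a net charge of -0.02 e on partner A at the transition state and a net charge of 0.02 e on partner B at the transition state.

How far have the new bonds come? C6-C2 has covered 17% of the way to its product bond order at the transition state, and N3-C4 has covered 12% of the way to its product bond order. The two forming bonds have made 14% of their change in bond order on average. To these the computed path adds a synchronicity of 0.81 at the transition state. Along the path the bonds change in one stage. The blind forecast that the transition state would be early holds: the transition state is early.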